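Two small molecules meet in this step, each with its reacting atoms next to a simple group: `[H]/[N:5]=[NH+:9]\[CH2-:7].C[CH2:3][C:4](=O)O>>C[CH2:3][CH2:7][NH:9][NH:5][C:4](=O)O`. In `[H]/[N:5]=[NH+:9]\[CH2-:7]` the reacting atoms form a chain of three: C7 is a methylene end with the formal negative charge, N9 bears one hydrogen and the formal positive charge, and N5, joined to N9 by a double bond, bears one hydrogen. In `C[CH2:3][C:4](=O)O` C3 is a methylene group carrying a methyl group, and its neighbour C4 is the carbon of the acid group. Reading the two sides against each other, C7-C3 forms, N5-C4 forms and C3-C4 breaks, while N5-N9 drops to a single bond. In the product the formal charges are gone, and the atoms run in one open chain from the methyl group through C3, C7, N9 and N5 to C4, which still carries both its oxygen atoms.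

The calculation finds a saddle point at which the reacting atoms, C3, C4, N5, N9 and C7, form a ring of five atoms. This saddle point and the minima on both sides were optimised at B3LYP-D3(BJ)/def2-SVP in gas phase, and every other level named below is a single point on those geometries. Energies are given in electronic energy at B3LYP-D3(BJ)/def2-SVP in the gas phase, unless something else is named, and a barrier is counted from the separated molecules. How high does this saddle point lie above the separated molecules, and how far does that number differ from level to level? What does the dispersion term contribute, and what does the step to M06-2X/def2-TZVP do?

Take the dispersion term first: at B3LYP-D3(BJ)/def2-SVP, in electronic energy, the D3(BJ) dispersion term lowers the barrier, counted from the separated molecules, by 6.7 kcal/mol. Next comes the change of level, and in electronic energy in the gas phase, the change from B3LYP-D3(BJ)/def2-SVP to M06-2X/def2-TZVP//B3LYP-D3(BJ)/def2-SVP raises the barrier, counted from the separated molecules, by 3.2 kcal/mol. As for the height of the saddle point itself, on the geometries optimised at B3LYP-D3(BJ)/def2-SVP, the saddle point's and those of the minima on both sides, the barrier in electronic energy above the separated molecules in the gas phase comes to 48.7 kcal/mol at B3LYP-D3(BJ)/def2-SVP, 55.4 kcal/mol at B3LYP/def2-SVP and 51.9 kcal/mol at M06-2X/def2-TZVP.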